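`C[Si](C)(C)[C:3]1=[CH:8][C@H:10]2[O:11][C:5](=O)[C@@H:1]1[C:2](C(F)F)=[CH:7]2>>C[Si](C)(C)[c:3]1[cH:8][cH:10][cH:7][c:2](C(F)F)[cH:1]1.O=[C:5]=[O:11]`

`C[Si](C)(C)[C:3]1=[CH:8][C@@H:10]2[O:11][C:5](=O)[C@H:1]1[CH:2]=[CH:7]2>>C[Si](C)(C)[c:3]1[cH:8][cH:10][cH:7][cH:2][cH:1]1.O=[C:5]=[O:11]`

Read from left to right, both reactions drawn here are of one class: each is a retro-Diels-Alder loss of carbon dioxide from the bicyclic adduct of a 2-pyrone and an alkyne.

The single change between the two structures stands on C2: the difluoromethyl member carries a difluoromethyl group there, and the hydrogen member carries a hydrogen atom. Each reactant is a bridged bicycle. Its six-membered carbocycle runs through C1, C2, C7, C10, C8 and C3, and holds two carbon-carbon double bonds, C2-C7 and C3-C8. C3 bears a trimethylsilyl group in both members. The bridgehead carbons C1 and C10 are spanned by a lactone bridge of two atoms: the carbonyl carbon C5, bonded to C1, and the ring oxygen O11, bonded to C10. In both reactions, two bonds break, C1-C5 and C10-O11, and no new bond forms between atoms that were apart. O11-C5 rises to a double bond, and the bridge leaves as carbon dioxide. The carbocycle remains as a benzene ring. The changed position C2 is bonded directly to C1, an atom that loses a bond, and C2 itself neither gains nor loses a bond to another atom. C7 stands between C2 and C10, the other atom that loses a bond. The ring product of the difluoromethyl member is a benzene with its difluoromethyl and trimethylsilyl groups on C2 and C3, the two neighbours of C1. The ring product of the hydrogen member is trimethylsilylbenzene.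

All barriers here are electronic energies from one level, B3LYP-D3(BJ)/def2-SVP; at 1.0 kcal/mol or less a gap counts as too close to call; both media use one set of geometries, optimised in the gas phase; for either member a barrier is the height above the reactant at its lowest located minimum. In the gas phase, the difluoromethyl member has a barrier of 15.2 kcal/mol and the hydrogen member one of 13.9 kcal/mol; the hydrogen member's is the lower by 1.3 kcal/mol. The barriers in a conductor-like polarizable continuum model of acetonitrile are 14.3 kcal/mol for the difluoromethyl member and 12.9 kcal/mol for the hydrogen member; between the two lies a gap of 1.4 kcal/mol, the hydrogen member being the lower. Set against the gas phase, the conductor-like model of acetonitrile moves the difluoromethyl member's barrier by -0.9 kcal/mol and the hydrogen member's by -1.0 kcal/mol; with its sign, as the hydrogen member's barrier less the difluoromethyl member's, the gap reads -1.3 kcal/mol and then -1.4 kcal/mol: a move of 0.1 kcal/mol. With 329 pairs of 247 reactions of this class counted, a barrier's move has a median size of 1.0 kcal/mol, a gap's move one of 0.4 kcal/mol, and eight of ten gaps move by no more than 0.7 kcal/mol; 129 of the pairs have a gap that is called in the gas phase: in the conductor-like model of acetonitrile the order is kept in 109 of these, turned round in none and too close to call in 20; this pair is one of those counted. Where a further pair of the class comes in, what the gap is in the gas phase serves as the estimate in the conductor-like model of acetonitrile, and eight of ten stay within 0.7 kcal/mol of that; against a gap's 0.4 kcal/mol, a barrier's own median move is 1.0 kcal/mol: twice as much or more; these numbers are on the change of medium alone, not on how true the continuum model is. Here the gap moves by 0.1 kcal/mol, which is within the allowance of 0.7 kcal/mol; the hydrogen member has the lower barrier in the gas phase and in the conductor-like model of acetonitrile alike: the order holds.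

How often such an estimate holds was counted on some computed cases of the class; for further cases it may hold less often.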